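Look at the two reactants as drawn, `C=[C:5](C)[O:6][CH2:4][O:3]C` and `C=[C:5](C)[O:6][CH2:4][O:3]O`. In each, C5 is a vinylic carbon that carries a methyl group and a terminal methylene, and it is bonded to O6. O6 is bonded to the methylene carbon C4, and C4 is bonded to O3. What sits on O3? A methyl group in one reactant, a hydroxy group in the other, and that is the one thing that is changed. Where is it relative to the reacting atoms? Directly on one of them: O3 gives up its bond to C4 and takes up a bond to C5. Written out, the methyl case is `C=[C:5](C)[O:6][CH2:4][O:3]C>>[O:6]=[CH2:4].C=[C:5](C)[O:3]C`. C5-O3 forms, C5-O6 breaks, C4-O3 breaks, and C4-O6 rises to a double bond in the formaldehyde product. The reacting atoms form a ring of four atoms at the transition state.

What would you say with nothing but the drawings? The forecaster reasoned that an oxygen bonded to a second oxygen would have its lone pairs pushed up by repulsion, and that it would give them to C5 more willingly. It thought that the same repulsion should weaken the bond from C4 to O3. The forecaster pictured the hydroxy hydrogen turned toward O6, and it expected this contact to steady the transition state more than the reactant. The forecaster expected the hydroxy member to have the lower barrier, and it guessed that the gap would stay modest.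

Before any energy, the conventions: the level is B3LYP-D3/TZVP in the gas phase and the energies are given in electronic energy, unless something else is named; a barrier is counted from the reactant as the data set optimised it on its own. The energies are the RGD1 data set's own, at B3LYP-D3/TZVP; the set assigned each saddle point to its reaction with a trained classifier and reports no path followed from any of them at a DFT level; bond orders and charges are ours, at B3LYP-D3(BJ)/def2-SVP on the data set's geometries. On which barrier is which: the blind forecast that the hydroxy member would have the lower barrier holds: the barrier in electronic energy at B3LYP-D3/TZVP in the gas phase (above the reactant as the data set optimised it on its own) for the methyl member, 94.6 kcal/mol, is higher than that for the hydroxy member, 92.2 kcal/mol. From one member to the other, the barrier in electronic energy at B3LYP-D3/TZVP in the gas phase (above the reactant as the data set optimised it on its own) of the hydroxy member lies 2.4 kcal/mol below that of the methyl member. As for the size of that gap, the blind forecast of 3.0 kcal/mol for the gap by which the hydroxy member would lie below the other, both barriers taken in electronic energy at B3LYP-D3/TZVP in the gas phase (above the reactant as the data set optimised it on its own), came out 0.6 kcal/mol too large, which counts as a hit.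

Now set the two saddle points side by side, bond by bond. The changed group stands on O3. The bond to ask about next is C4-O3, and here C4-O3 at the transition state of the hydroxy member, 1.79 Å, is longer than that bond at the transition state of the methyl member, 1.62 Å. Then the new bond of that same oxygen: C5-O3 at the transition state of the hydroxy member, 2.14 Å, is longer than that bond at the transition state of the methyl member, 1.99 Å. That leaves the bond that does not touch O3, where C5-O6 at the transition state of the methyl member, 2.01 Å, is shorter than that bond at the transition state of the hydroxy member, 2.09 Å.

How far has each bond come within its own member? You need one definition for that: the bond orders are of Wiberg's kind, in the IAO basis and the charges are IAO charges, at B3LYP-D3(BJ)/def2-SVP on the data set's geometries. In the optimised structures, at the transition state of the methyl member, C5-O3 is less advanced than C5-O6, and C5-O6 is further along than C4-O3 at the transition state of the methyl member. Turning to the other one, at the transition state of the hydroxy member, C5-O3 is less advanced than C5-O6, and C4-O3 is further along than C5-O3 at the transition state of the hydroxy member. On the position of the saddle point, the transition state is central in both members.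

What about the charges on the two oxygens? On the migrating one, the charge on O3 at the transition state of the methyl member, -0.36 e, is more negative than that at the transition state of the hydroxy member, -0.31 e. On the oxygen that goes into formaldehyde, the charge on O6 at the transition state of the hydroxy member, -0.51 e, is more positive than that at the transition state of the methyl member, -0.55 e. For the two carbons, the two members are about the same in the charge on C5 and the charge on C4, all at the transition state. On the product side, the reaction energy in electronic energy at B3LYP-D3/TZVP in the gas phase (between the molecules of the two sides, each as the data set optimised it on its own) for the hydroxy member, 15.3 kcal/mol, is lower than that for the methyl member, 17.8 kcal/mol.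

Which distance at the transition state goes with the barrier in this pair?

In this pair the lower barrier in electronic energy at B3LYP-D3/TZVP in the gas phase goes with the longer C5-O6 distance at the transition state.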